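What has to be known first is where the frontier orbitals of the two molecules lie. Partner A is `C[Si:3]Cl`, which bears Si3, and partner B is `C[SiH:1](C)c1cccc(F)c1`, which bears Si1 and H1. For partner A the calculation places the HOMO of partner A at -6.4 eV at B3LYP-D3(BJ)/def2-SVP and the LUMO of partner A at -2.6 eV at B3LYP-D3(BJ)/def2-SVP. Partner B has the HOMO of partner B at -6.8 eV at B3LYP-D3(BJ)/def2-SVP and the LUMO of partner B at -0.8 eV at B3LYP-D3(BJ)/def2-SVP. Which pairing of a filled orbital with an empty one has the narrower gap? The gap from the HOMO of partner A to the LUMO of partner B at B3LYP-D3(BJ)/def2-SVP, 5.7 eV, is larger than the gap from the HOMO of partner B to the LUMO of partner A at B3LYP-D3(BJ)/def2-SVP, 4.2 eV.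

These orbital energies say nothing yet about the atoms that react, so the drawn reaction has to be read next: `C[Si:3]Cl.C[SiH:1](C)c1cccc(F)c1>>C[Si@H:3](Cl)[Si:1](C)(C)c1cccc(F)c1`. As drawn, from left to right, this step is an insertion of a silylene into the Si-H bond of a hydrosilane. The silylene in this step bears a chlorine atom on its silicon.

Si3 carries a methyl group and a chlorine atom. Si1 carries two methyl groups, a fluorine-bearing aryl ring and H1. Two bonds have to form, Si3-Si1 and Si3-H1, and one has to break, Si1-H1. What must be settled is how long each of the three is at the saddle point, and how far each has come.

The bond that breaks starts from Si1-H1 at 1.54 Å at the reactant end of the path. The saddle point, with a single imaginary frequency of 281i cm-1, has 2.44 Å for Si3-Si1 and 1.67 Å for Si3-H1 and 1.74 Å for Si1-H1 at the transition state. For comparison, the product has Si3-Si1 at 2.34 Å at the product end of the path and Si3-H1 at 1.49 Å.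

Lengths alone leave the progress of each bond open. Bond orders are Wiberg bond orders in the IAO basis and charges are IAO charges, at B3LYP-D3(BJ)/def2-SVP. Si3-Si1 stands at 57% of its change in bond order at the transition state; Si3-H1 stands at 50% of its change in bond order; Si1-H1 stands at 48% of its change in bond order. Where between reactant and product does the saddle point lie? This is a central transition state.

What happens to the charge on the reacting atoms? Si3 has a charge of 0.44 e on Si3 at the reactant end of the path and then a charge of 0.40 e on Si3 at the transition state. The hydrogen, H1, has a charge of -0.16 e on H1 at the reactant end of the path and then a charge of -0.09 e on H1 at the transition state.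

Now the energies, whose convention has to be fixed beforehand. What follows is electronic energy at ωB97M-V/def2-TZVP on geometries from B3LYP-D3(BJ)/def2-SVP in the gas phase, with each barrier counted from the complex of the two partners, wherever nothing else is named. What does it cost to bend each partner into shape? The electronic distortion energy of partner B at B3LYP-D3(BJ)/def2-SVP in the gas phase, 22.7 kcal/mol, is larger than that of partner A, 1.7 kcal/mol. How strongly do the two bent partners interact? Between them the calculation finds an electronic interaction energy of -24.6 kcal/mol between the two distorted partners at the transition state at B3LYP-D3(BJ)/def2-SVP in the gas phase.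

How high is the step itself? The path passes over a barrier that comes to 8.2 kcal/mol in electronic energy above the complex of the two partners at ωB97M-V/def2-TZVP//B3LYP-D3(BJ)/def2-SVP in the gas phase. And where does it end? The last number to ask for is a reaction energy of -36.1 kcal/mol in electronic energy between the minima at the two ends of the path at ωB97M-V/def2-TZVP//B3LYP-D3(BJ)/def2-SVP in the gas phase.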